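The groups around the reacting atoms can be read straight off the drawn azide, `C/[N:2]=[C:1](/[N:4]=[N+:7]=[N-:8])c1ccc([N+](=O)[O-])cc1`. C1 carries a benzene ring, and that ring bears a nitro group para to its link with C1. C1 also has a double bond to N2 and a single bond to N4. N2 carries a methyl group. N4 is the inner end of the azide chain N4, N7, N8, with a formal positive charge on N7 and a formal negative charge on N8. N8 is the terminal atom of that chain and carries no substituent.

With labels on the reacting atoms, the reaction is `C/[N:2]=[C:1](\c1ccc([N+](=O)[O-])cc1)[N:4]=[N+:7]=[N-:8]>>C[n:2]1[c:1](-c2ccc([N+](=O)[O-])cc2)[n:4][n:7][n:8]1`. N2 and N8 are the two ends of the chain N2, C1, N4, N7, N8, and the new bond N2-N8 forms between them and closes the ring. As drawn, no connection between atoms is broken. C1-N4, a single bond in the azide, rises to a double bond when the product ring is drawn with alternating single and double bonds. In that same drawing, N2-C1, a double bond in the azide, drops to a single bond, and so does N4-N7.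

The product, `C[n:2]1[n:8][n:7][n:4][c:1]1-c1ccc([N+](=O)[O-])cc1`, is a tetrazole, a five-membered ring of four nitrogen atoms and one carbon atom. The ring runs N2, C1, N4, N7, N8 and back to N2. The methyl group stays on N2, which is now a ring nitrogen bonded to both C1 and N8. C1 is the one ring carbon, and it keeps the benzene ring with its para nitro group. N4, N7 and N8 are the three ring nitrogens that bear no substituent.

34 reactions that we have computed ourselves make up a card of this reaction's class: each, as drawn, an azide-tetrazole ring closure, each with a path that joins its two ends; all of them start from an N-methylimidoyl azide. At ωB97M-V/def2-TZVP//B3LYP-D3(BJ)/def2-SVP in the gas phase, all energies are electronic; a barrier counts from the minimum at the reactant end of the path. On the card the middle eight tenths of the barriers run from 13.6 kcal/mol to 14.0 kcal/mol, around a median of 13.8 kcal/mol. With each member left out in turn, the median of the others misses its barrier by 0.2 kcal/mol on the mean and comes within two kcal/mol for 100% of them. This reaction's own estimate, made without it, is 13.8 kcal/mol. Computed for this reaction itself, the barrier is 14.0 kcal/mol. Against the card's middle eight tenths this barrier lies at the span's upper edge. The estimate missed by 0.2 kcal/mol, too low; that is about as large as the card's mean error of 0.2 kcal/mol. At the saddle point, N2-N8 measures 2.18 Å to 2.20 Å in eight of ten of the card's reactions, 2.19 Å by the card's estimate and 2.19 Å in the calculation. By how far its bonds have changed, this is an early transition state.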